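A: Look at the groups around the reacting atoms in `Clc1cccc(/[N:4]=[CH:7]/[O:9][c:1]2ccccc2)c1>>Clc1cccc([N:4]([CH:7]=[O:9])[c:1]2ccccc2)c1`. On the left, N4 carries a chlorophenyl ring, with the chlorine meta to N4, and it is double-bonded to C7. C7 holds one hydrogen and is singly bonded to O9, and O9 is joined to C1 of a plain phenyl ring.

B: And on the right?

A: N4 now carries both aryl rings as well as C7, and C7 with O9 makes a formyl group. C1-N4 forms and C1-O9 breaks. O9-C7 rises to a double bond, and C7-N4 drops to a single bond.

B: So the plain phenyl ring has changed partners, from oxygen to nitrogen. What is the class of this step?

A: As drawn, from left to right, this step is a Chapman rearrangement.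

B: Where were the structures found?

A: The saddle point and the minima on both sides were optimised at B3LYP-D3(BJ)/def2-SVP, gas phase. Every other level is a single point on those geometries.

B: Then three things stay open. How high is the barrier at each level? By how much does each level differ from the geometry's own? What does the reaction energy come to?

A: Let me take the differences ahead of the barriers themselves. First, the meaning of an energy in this discussion: unless something else is named, an energy here is an electronic energy at B3LYP-D3(BJ)/def2-SVP in the gas phase, and a barrier is counted from the reactant at its lowest located minimum.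

B: Agreed. Begin with the basis sets, keeping the functional. What does the first change do?

A: Going from B3LYP-D3(BJ)/def2-SVP to B3LYP-D3(BJ)/6-31G(d)//B3LYP-D3(BJ)/def2-SVP, in electronic energy in the gas phase, moves the barrier, counted from the reactant at its lowest located minimum, by 0.7 kcal/mol, which counts as about the same.

B: And the other basis set?

A: Going from B3LYP-D3(BJ)/def2-SVP to B3LYP-D3(BJ)/def2-TZVP//B3LYP-D3(BJ)/def2-SVP, in electronic energy in the gas phase, lowers the barrier, counted from the reactant at its lowest located minimum, by 1.8 kcal/mol.

B: Now keep the basis set and change the functional. What happens then?

A: Going from B3LYP-D3(BJ)/def2-SVP to ωB97X-D/def2-SVP//B3LYP-D3(BJ)/def2-SVP, in electronic energy in the gas phase, raises the barrier, counted from the reactant at its lowest located minimum, by 2.3 kcal/mol.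

B: Now the barriers themselves, in that order of levels, with the geometry's own level at the head. How high are they?

A: Keeping the structures of the saddle point and of the minima on both sides as B3LYP-D3(BJ)/def2-SVP gave them, the barrier in electronic energy above the reactant at its lowest located minimum in the gas phase is 44.9 kcal/mol at B3LYP-D3(BJ)/def2-SVP, 44.2 kcal/mol at B3LYP-D3(BJ)/6-31G(d), 43.1 kcal/mol at B3LYP-D3(BJ)/def2-TZVP and 47.2 kcal/mol at ωB97X-D/def2-SVP.

B: That leaves the two ends of the step. What is the reaction energy at each of these levels?

A: The calculation gives a reaction energy of -17.6 kcal/mol in electronic energy between the separate, relaxed molecules of the two sides at B3LYP-D3(BJ)/def2-SVP in the gas phase. Beside it stands a reaction energy of -16.9 kcal/mol in electronic energy between the separate, relaxed molecules of the two sides at B3LYP-D3(BJ)/6-31G(d)//B3LYP-D3(BJ)/def2-SVP in the gas phase. Then comes a reaction energy of -17.3 kcal/mol in electronic energy between the separate, relaxed molecules of the two sides at B3LYP-D3(BJ)/def2-TZVP//B3LYP-D3(BJ)/def2-SVP in the gas phase. The fourth level gives a reaction energy of -19.0 kcal/mol in electronic energy between the separate, relaxed molecules of the two sides at ωB97X-D/def2-SVP//B3LYP-D3(BJ)/def2-SVP in the gas phase.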